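In `C/[N:3]=[C:2](\C)[O:8][C:1](=O)c1cccc(C#N)c1>>C[N:3]([C:2](C)=[O:8])[C:1](=O)c1cccc(C#N)c1`, the structure on the left has a methyl group on N3, and N3 is double-bonded to C2. C2 carries a second methyl group and is single-bonded to O8. O8 is also single-bonded to C1, the carbonyl carbon of a benzoyl group, whose benzene ring has a cyano group meta to C1. As drawn, from left to right, this step is a Mumm rearrangement. The reactant is an imidate whose oxygen bears an acyl group: O8 stands between two carbons, C2 of the imine unit and C1 of the ester-type carbonyl. C1 has three neighbours as drawn: O8, the carbonyl oxygen and a carbon of the benzene ring. The four atoms C1, O8, C2 and N3 are linked in that order, with C1 and N3 at the two ends of the chain. The drawn change joins these two ends: N3-C1 forms, and O8-C1 breaks. C2-N3 drops to a single bond, and C2-O8 rises to a double bond. The product is an imide and an isomer of the reactant, with no formal charge in either structure: N3 now bears three carbon substituents, namely the methyl group, the acetyl group through C2 and the benzoyl group through C1, and O8 is the carbonyl oxygen on C2. The two barriers are taken from the reactant at its lowest located minimum; one level serves throughout, B3LYP-D3(BJ)/def2-SVP in the gas phase, for geometries and harmonic frequencies too; in this class one molecule passes through the saddle point. The zero-point energy is the vibrational energy left at absolute zero; the saddle point's share less the starting point's is added to the electronic barrier. -1.1 kcal/mol: that is the correction of this step, whose barrier is 20.3 kcal/mol in electronic energy and 19.2 kcal/mol with zero-point energy. 155 of this class's steps give a median correction of -0.8 kcal/mol; their middle four fifths span -1.1 kcal/mol to -0.6 kcal/mol; the step told here lies at the lower end of that range. With only the electronic barrier of a further step in hand: take off 0.8 kcal/mol, keep 0.3 kcal/mol as margin; at least four of five counted steps lay inside. The rule's answer for this step is 19.5 kcal/mol, the calculated barrier 19.2 kcal/mol; they part by 0.3 kcal/mol: inside the margin.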